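The question is which bonds the step between the two molecules below makes and loses, and what the drawn structures place at each reacting atom. In `COc1ccc([C:4]#[N+:1][CH2-:9])cc1`, C4 carries a benzene ring with a methoxy group para to it and is triple-bonded to N1; N1 bears the formal positive charge, and C9 is a methylene end with the formal negative charge. In `O=C[CH:2]=[CH2:7]`, C2 carries an aldehyde group and one hydrogen, and C7 is the methylene end of the C2-C7 double bond. The product side is `COc1ccc([C:4]2=[N:1][CH2:9][CH2:7][C@@H:2]2C=O)cc1`. The step drawn here, read from left to right, is a 1,3-dipolar cycloaddition of a nitrile ylide to an alkene.

Two bonds form, each between one atom of the ylide and one atom of the alkene: C4-C2 and C9-C7. The C2-C7 double bond drops to a single bond. The drawing shows no bond that breaks. The triple bond between C4 and N1 of the ylide stands as a double bond on the product side, and the product carries no formal charges. The product holds a five-membered ring with one nitrogen and four carbons. In that ring, N1 is bonded to C4 and C9 and bears no hydrogen, while C4 carries the benzene ring. C9 and C7 are adjacent methylene groups. C2 is a stereocentre, drawn as one configuration, with C4, C7, the aldehyde carbon and one hydrogen on it.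

All energies are electronic energies in the gas phase; both levels are run on one set of geometries, from B3LYP-D3(BJ)/def2-SVP; a reaction energy is the difference between the separate, relaxed molecules of the two sides. The reaction energy of this step is -69.5 kcal/mol at B3LYP-D3(BJ)/def2-SVP, -75.5 kcal/mol at ωB97M-V/def2-TZVP: a shift of -6.0 kcal/mol. In this class, with 262 steps counted, the median shift is -6.6 kcal/mol and eight of ten fall between -7.9 kcal/mol and -5.8 kcal/mol; this step is among those counted and lies inside that span. For a further step of this class, the reaction energy at ωB97M-V/def2-TZVP is estimated as the one at B3LYP-D3(BJ)/def2-SVP less 6.6 kcal/mol; 1.3 kcal/mol is the margin, that span's farthest reach from its median; the margin is on the shift between the two levels alone, not on how accurate either level is. For this step the rule yields -69.5 kcal/mol less 6.6 kcal/mol, that is -76.1 kcal/mol, against -75.5 kcal/mol at ωB97M-V/def2-TZVP; the difference, 0.6 kcal/mol, is inside the margin.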